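Student: How close can anyone get to the barrier and the transition state of this step from the drawing alone?

Tutor: Begin with what the forecaster had in hand. It could see the structures, the bonds that change, the level and the medium, and it could see no number of the calculation. Here is the same drawing: `O=[N+]([O-])c1cccc(-[c:4]2[n:5][n:10][cH:2][n:6][n:7]2)c1.CO[C:11]#[CH:3]>>CO[C:11]1=[CH:3][C@@H:2]2[N:10]=[N:5][C@@:4]1(c1cccc([N+](=O)[O-])c1)[N:7]=[N:6]2`. The step drawn here, read from left to right, is a Diels-Alder reaction of an azine with an alkyne. Partner A is `O=[N+]([O-])c1cccc(-[c:4]2[n:5][n:10][cH:2][n:6][n:7]2)c1`, which bears C2, C4, N5, N6, N7 and N10, and partner B is `[CH:3]#[C:11]OC`, which bears C3 and C11.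

Partner A is a six-membered ring of four nitrogens and two carbons. C2 carries a hydrogen and C4 carries the nitrophenyl ring. In partner B, C3 is the terminal alkyne carbon with its hydrogen and C11 carries the methoxy group. Two bonds form, C4-C11 and C2-C3. N5-N10 and N7-N6 rise to double bonds, while C4-N5, C4-N7, N6-C2 and N10-C2 drop to single bonds and C3-C11 drops from a triple to a double bond. The product is a bicyclic adduct with the two nitrogen-nitrogen units as bridges and a ring double bond that carries the methoxy group.

The forecaster reasoned that the ring would supply a low-lying empty orbital, and that the methoxy group would push electron density onto C3. It concluded that C3 should lead the attack on C2, the open carbon of the ring. It expected C2-C3 to be well along at the transition state. It argued that C4-C11 should lag because C11 carries the methoxy group and C4 the nitrophenyl ring. The forecaster judged that C4-C11 would stay the longer of the two. It thought that the methoxy group and the nitro group would pull the frontier orbitals together and lower the barrier. The forecaster assumed that counting from the complex would leave the cost of assembling the partners already paid. It inferred that the transition state should be central, with one bond along and the other scarcely started.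

Now the optimised saddle point, which has a single imaginary frequency of 428i cm-1. The path runs in one stage. The optimised structure has C4-C11 measuring 2.63 Å at the transition state. The forecast of 2.65 Å for C4-C11 turned out 0.02 Å too long, which counts as a hit. The second forming bond shows C2-C3 measuring 1.91 Å. The forecast of 2.15 Å for C2-C3 turned out 0.24 Å too long. The adduct shows C4-C11 measuring 1.50 Å at the product end of the path and C2-C3 measuring 1.49 Å.

A second measure helps here: by bond order is meant the Wiberg bond order in the IAO basis, by charge the IAO charge, at B3LYP-D3(BJ)/def2-SVP. The saddle point carries a bond order of 0.13 for C4-C11 at the transition state and a bond order of 0.50 for C2-C3. In terms of progress, C4-C11 stands at 13% of its change in bond order, and C2-C3 stands at 48% of its change in bond order. On average the two forming bonds stand at 31% of their change in bond order. The blind forecast that the transition state would be central does not hold: the saddle point is early. As for the sequence, along the path C2-C3 changes before C4-C11. Of the stretching of the two forming bonds in the imaginary mode, C2-C3 makes up 79%. Inside the ring, the calculation has a bond order of 1.57 for N5-N10 at the transition state and a bond order of 1.57 for N7-N6. Between the partners, partner B has given up 0.25 e of charge at the transition state, and partner A has taken up 0.25 e of charge at the transition state.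

That leaves the energy. What follows is free energy (harmonic, 1 atm) at ωB97M-V/def2-TZVP on geometries from B3LYP-D3(BJ)/def2-SVP in the gas phase, with each barrier counted from the complex of the two partners, wherever nothing else is named. Bending the partners into their saddle-point shapes has a price: the electronic distortion energy of partner B at B3LYP-D3(BJ)/def2-SVP in the gas phase, 10.3 kcal/mol, is smaller than that of partner A, 21.1 kcal/mol. The distorted pair then shows an electronic interaction energy of -22.1 kcal/mol between the two distorted partners at the transition state at B3LYP-D3(BJ)/def2-SVP in the gas phase. Over the whole step comes a reaction energy of -34.1 kcal/mol in free energy (harmonic, 1 atm) between the minima at the two ends of the path at ωB97M-V/def2-TZVP//B3LYP-D3(BJ)/def2-SVP in the gas phase.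

The last question is the climb itself. With the saddle point and the minima on both sides kept as optimised at B3LYP-D3(BJ)/def2-SVP, the barrier in free energy (harmonic, 1 atm) above the complex of the two partners in the gas phase comes to 22.2 kcal/mol at B3LYP-D3(BJ)/def2-SVP, 22.2 kcal/mol at B3LYP/6-31G(d), 25.7 kcal/mol at M06-2X/6-311+G(d,p), 25.9 kcal/mol at ωB97X-D/6-311+G(d,p) and 26.6 kcal/mol at ωB97M-V/def2-TZVP. The blind forecast of 22.0 kcal/mol for the barrier in free energy (harmonic, 1 atm) above the complex of the two partners at ωB97M-V/def2-TZVP//B3LYP-D3(BJ)/def2-SVP in the gas phase turned out 4.6 kcal/mol too low.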